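Student: When somebody quotes the barrier of this cycloaddition, which number do they mean?

Tutor: Start with the structures. The first molecule, `C=CC[N+:4](=[CH2:5])[O-:1]`, carries a formal positive charge on N4 and a formal negative charge on O1. C5 is a bare methylene end, and N4 bears an allyl group. In the second molecule, `COC(=O)O[CH:9]=[CH2:6]`, C9 holds the oxygen of a methyl carbonate group, while C6 is a plain methylene end. The bonds C5-C9 and O1-C6 form, and the product `C=CC[N:4]1[CH2:5][C@@H:9](OC(=O)OC)[CH2:6][O:1]1` holds a five-membered ring. At the transition state the reacting atoms make a ring of five atoms, and its shape is endo.

From the structures alone, the forecaster reasoned that neither partner would speed the addition strongly. It thought that the bare methylene end would keep the approach cheap, but that the carbonate oxygen would push electrons only mildly. For the reaction energy, the forecaster argued that two new single bonds would replace two pi bonds, and that a clear release of energy should result.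

Now a convention is needed: barriers are counted from the separated molecules; unless something else is named they are given in electronic energy, in the gas phase, at ωB97M-V/def2-TZVP//B3LYP-D3(BJ)/def2-SVP. On that footing the saddle point stands for an 11.0 kcal/mol barrier in electronic energy above the separated molecules at ωB97M-V/def2-TZVP//B3LYP-D3(BJ)/def2-SVP in the gas phase. As for the height, the blind forecast of 14.0 kcal/mol for the barrier in electronic energy above the separated molecules at ωB97M-V/def2-TZVP//B3LYP-D3(BJ)/def2-SVP in the gas phase lies 3.0 kcal/mol over the calculated value. The blind forecast of -30.0 kcal/mol for the reaction energy in electronic energy between the separate, relaxed molecules of the two sides at ωB97M-V/def2-TZVP//B3LYP-D3(BJ)/def2-SVP in the gas phase lies 6.5 kcal/mol over the calculated value.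

Next, walk through the kinds of energy. With vibrations in their ground state counted, going from electronic energy to electronic energy with zero-point energy at B3LYP-D3(BJ)/def2-SVP in the gas phase raises the barrier, counted from the separated molecules, by 1.7 kcal/mol. One step on, going from electronic energy to enthalpy at B3LYP-D3(BJ)/def2-SVP in the gas phase moves the barrier, counted from the separated molecules, by 0.9 kcal/mol, which counts as about the same. The free energy of activation is the difference in free energy between the transition state and the starting molecules, with thermal and entropy terms included, and it is the quantity that enters a rate expression. Here going from electronic energy to free energy (harmonic, 1 atm) at B3LYP-D3(BJ)/def2-SVP in the gas phase raises the barrier, counted from the separated molecules, by 15.5 kcal/mol. With the other treatment of the soft vibrations, the same saddle point yields a 27.0 kcal/mol barrier in free energy (low modes after Grimme, 1 atm) above the separated molecules at ωB97M-V/def2-TZVP//B3LYP-D3(BJ)/def2-SVP in the gas phase. The standard state is a choice too, and the harmonic treatment then leaves a 24.7 kcal/mol barrier in free energy (harmonic, 1 M) above the separated molecules at ωB97M-V/def2-TZVP//B3LYP-D3(BJ)/def2-SVP in the gas phase.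

Finally, keep the geometries and change the level of theory: the barrier in electronic energy above the separated molecules in the gas phase, always with the saddle point and the minima on both sides as optimised at B3LYP-D3(BJ)/def2-SVP, comes to 5.1 kcal/mol at B3LYP-D3(BJ)/def2-SVP, 6.3 kcal/mol at M06-2X/6-31G(d), 9.0 kcal/mol at PBE0-D3(BJ)/def2-TZVP and 11.0 kcal/mol at ωB97M-V/def2-TZVP.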